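The reaction as drawn is `CC(C)(C)[C+]([CH:6]=[CH2:2])[C:7](C(F)(F)F)=[CH2:9]>>CC(C)(C)C1=[C:7](C(F)(F)F)[CH2:9][CH2:2][CH+:6]1`.

The formal positive charge of the reactant stands on an unlabelled central carbon, which carries a tert-butyl group and two unsaturated arms. One arm is a vinyl group: C6 is bonded to the central carbon and C2 is its methylene end. The other arm starts at C7, which bears the trifluoromethyl group, and ends in the methylene end C9. Each of the reacting atoms C2 and C9 thus carries two hydrogens, and the trifluoromethyl group stands next to C9. The tert-butyl group stands on the atom between C6 and C7. The reactant has two carbon-carbon double bonds, C2-C6 and C7-C9, one in each arm.

C2-C9 forms in this step, and it joins the tips of the two arms. C2-C6 drops to a single bond, and C7-C9 drops to a single bond. The product has a five-membered ring. Its formal positive charge stands on C6, and its double bond joins C7 to the carbon with the tert-butyl group. As drawn, from left to right, this step is a 4 pi electrocyclic ring closure of a pentadienyl cation.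

For the path below, energies are given in electronic energy at B3LYP-D3(BJ)/def2-SVP in the gas phase, unless something else is named, and a barrier is counted from the minimum at the reactant end of the path. For the bonds, the charges are IAO charges and the bond orders are of Wiberg's kind, in the IAO basis.

Along the path, the atoms to watch are C2 and C9, the two methylene ends. In the calculation, at 1% of the stretch of the path in which the bonds change the electronic energy at B3LYP-D3(BJ)/def2-SVP in the gas phase is 2.5 kcal/mol above the minimum at the reactant end of the path, with C2-C9 at 2.72 Å (bond order 0.10).

How high is the barrier to closing C2-C9? The closure has a barrier in electronic energy above the minimum at the reactant end of the path at B3LYP-D3(BJ)/def2-SVP in the gas phase that comes to 7.3 kcal/mol. Beside it stands a barrier in electronic energy above the minimum at the reactant end of the path at ωB97M-V/def2-TZVP//B3LYP-D3(BJ)/def2-SVP in the gas phase that comes to 6.6 kcal/mol.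

Where does the transition state lie? The transition state comes at 43% of the stretch of the path in which the bonds change.

What is the distance between C2 and C9 at that point? At 43% of the stretch of the path in which the bonds change the electronic energy at B3LYP-D3(BJ)/def2-SVP in the gas phase is 7.3 kcal/mol above the minimum at the reactant end of the path, with C2-C9 at 2.22 Å (bond order 0.35). The path has a single stage.

How far has the bond change come at the transition state? Judged by how far the bond change has come at the transition state, 31% (under 40% early, over 60% late), the transition state is early; the per cent of the stretch says where it lies on the way, which is another measure.

And where along the stretch does C2-C9 reach the middle of its change? C2-C9 reaches half of its change at 57% of the stretch of the path in which the bonds change.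

What is the distance between C2 and C9 further on, once the energy stands below the reactant minimum? At 74% of the stretch of the path in which the bonds change the electronic energy at B3LYP-D3(BJ)/def2-SVP in the gas phase is 2.2 kcal/mol below the minimum at the reactant end of the path, with C2-C9 at 1.80 Å (bond order 0.76). The point at 74% of that stretch is not the path's end: its energy stands 18.7 kcal/mol above the minimum at the product end of the path. The step has a -20.9 kcal/mol reaction energy in electronic energy between the minima at the two ends of the path at B3LYP-D3(BJ)/def2-SVP in the gas phase.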